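Let us put the step on the board and read it before we say anything about energies: `C=CC[N+:2](=[CH2:5])[O-:1].CN(C)/[CH:9]=[CH:6]/C#N>>C=CC[N:2]1[CH2:5][C@@H:6](C#N)[C@H:9](N(C)C)[O:1]1`. In the first partner, N2 carries three things: the oxygen O1, the methylene end C5 and an allyl group. N2 has a formal positive charge and O1 a formal negative charge. In the second partner, a double bond joins C6 and C9; C9 bears the dimethylamino group and C6 bears the cyano group.

The product tells us what has to happen. Two bonds form, C5-C6 and O1-C9, and N2, C5, C6, C9 and O1 close into a five-membered ring. C5-N2 drops to a single bond, and C6-C9 drops to a single bond. As drawn, from left to right, this step is a 1,3-dipolar cycloaddition of a nitrone to an alkene. The saddle point we want is the endo transition state, in which the reacting atoms form a ring of five atoms.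

How high is its barrier? And when we say "the barrier", which kind of energy do we mean, and counted from where?

We fix a convention before any number: here the level is ωB97M-V/def2-TZVP//B3LYP-D3(BJ)/def2-SVP in the gas phase, energies are told in electronic energy and a barrier is measured from the separated molecules, save where something else is named. The calculation assigns this saddle point an 8.1 kcal/mol barrier in electronic energy above the separated molecules at ωB97M-V/def2-TZVP//B3LYP-D3(BJ)/def2-SVP in the gas phase.

Now we walk through the kinds of energy, one term at a time. Zero-point energy is the vibrational energy that a molecule keeps even in its vibrational ground state. With that term on board, the computed climb is a 9.9 kcal/mol barrier in electronic energy with zero-point energy above the separated molecules at ωB97M-V/def2-TZVP//B3LYP-D3(BJ)/def2-SVP in the gas phase. Enthalpy is the next stop, and there the saddle point carries a 9.1 kcal/mol barrier in enthalpy above the separated molecules at ωB97M-V/def2-TZVP//B3LYP-D3(BJ)/def2-SVP in the gas phase. For free energy, the calculation arrives at a 23.8 kcal/mol barrier in free energy (harmonic, 1 atm) above the separated molecules at ωB97M-V/def2-TZVP//B3LYP-D3(BJ)/def2-SVP in the gas phase. What do the low modes do? Handling them differently, we reach a 24.2 kcal/mol barrier in free energy (low modes after Grimme, 1 atm) above the separated molecules at ωB97M-V/def2-TZVP//B3LYP-D3(BJ)/def2-SVP in the gas phase. The standard state is the last of these terms. Switching it, we get a 21.9 kcal/mol barrier in free energy (harmonic, 1 M) above the separated molecules at ωB97M-V/def2-TZVP//B3LYP-D3(BJ)/def2-SVP in the gas phase and a 22.3 kcal/mol barrier in free energy (low modes after Grimme, 1 M) above the separated molecules at ωB97M-V/def2-TZVP//B3LYP-D3(BJ)/def2-SVP in the gas phase.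

All of that is counted from the separated molecules. The two partners also form a complex, and this minimum at the reactant end of the path is a starting point of its own. Counted from there, the saddle point has a 19.6 kcal/mol barrier in electronic energy above the complex of the two partners at ωB97M-V/def2-TZVP//B3LYP-D3(BJ)/def2-SVP in the gas phase. The same complex as zero yields a 21.6 kcal/mol barrier in free energy (low modes after Grimme, 1 M) above the complex of the two partners at ωB97M-V/def2-TZVP//B3LYP-D3(BJ)/def2-SVP in the gas phase. How far apart do the two zeros lie? Counted from the complex of the two partners the barrier in electronic energy at B3LYP-D3(BJ)/def2-SVP in the gas phase is 15.4 kcal/mol higher than counted from the separated molecules. Keep basis-set superposition in mind: with a double-zeta basis, partners that sit close use each other's basis functions, so the complex and the saddle point both come out a few kcal/mol too low relative to the separated molecules.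

Where does the step lead? The step ends with a reaction energy that comes to -17.8 kcal/mol in electronic energy between the minima at the two ends of the path at ωB97M-V/def2-TZVP//B3LYP-D3(BJ)/def2-SVP in the gas phase. The calculation also reports a reaction energy that comes to -7.0 kcal/mol in electronic energy between the minima at the two ends of the path at B3LYP-D3(BJ)/def2-SVP in the gas phase.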